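`c1(F)cc(NC(=O)c2ccc(Cl)cn2)cc(c1F)[C@]1(N=C(S[C@:4]2(C[C@H]21)[C:1]([N:3]([CH3:6])[CH3:5])=[O:2])N)C`

Look at the neighbours of the moving part before anything else. C1 carries O2 and is bonded to C4, while N3 carries the methyl groups C5 and C6. C4 belongs to a cyclopropane ring and also to the ring that holds the sulfur, and that sulfur is bonded directly to C4. Further off, a fluorinated benzene ring and a chloropyridine amide hang on the ring carbon that bears a methyl group. Here is the whole molecule, and you can find each of those labels on it: `c1(F)cc(NC(=O)c2ccc(Cl)cn2)cc(c1F)[C@]1(N=C(S[C@:4]2(C[C@H]21)[C:1]([N:3]([CH3:6])[CH3:5])=[O:2])N)C`

What kind of motion is this? The step is a turn about the carbon-nitrogen bond in a tertiary amide. Keep your eye on C5 and C6 as N3 goes round. Where do the figures come from? The neural network potential OrbMol v2 supplied both geometries and energies.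

The forecaster, given only the drawing and the motion, reasoned that turning C1-N3 broke the overlap between the nitrogen lone pair and the carbonyl, and took a plain dimethyl amide on an open carbon as the yardstick. C4 looked crowded, being fully substituted and bearing the ring sulfur, and the methyl group opposite O2 seemed pressed against it, which strained the start and promised relief as the dimethylamino group turned perpendicular. The forecaster judged that relief moderate, as the pinned-back bonds of the cyclopropane ring made C4 less bulky than a tertiary butyl-like centre. The ring's slight donation into the carbonyl was thought to weaken nitrogen donation a little, while the electron-withdrawing sulfur pushed the barrier back up slightly. C5 and C6 were equivalent in kind, so the forecaster expected the end to lie near the start. At the saddle point the forecaster pictured the nitrogen going pyramidal, losing its resonance, while C1-N3 stretched toward a single bond.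

Now turn to the calculation. Values are gas-phase electronic energy, counted from the starting minimum, unless noted. The path passes through a saddle point 11.7 kcal/mol above the start in electronic energy, and the same path has a free energy barrier of 12.3 kcal/mol at 298 K (low modes treated after Grimme). One initial conformer stands behind the barrier. On the barrier in electronic energy the forecaster named 14.0 kcal/mol, which is 2.3 kcal/mol too high. What stands behind these energies? The potential imitates ωB97M-V in def2-TZVPD.

What does the bond itself do? C1-N3 reads 1.44 Å at the transition state, against 1.36 Å in the first minimum and 1.36 Å in the second minimum. The guess of 1.45 Å for the axis at the transition state proved 0.01 Å too long. And what of the nitrogen? The sum of the three bond angles at N3 moves from 360° through about 330° in the transition state to 358°.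

How do the methyl groups travel? In the first minimum the torsion angle O2-C1-N3-C5 is about 0°, at the transition state 61°, in the second minimum about 160°. The dihedral angle O2-C1-N3-C6 is about -170° in the first minimum, -63° at the saddle and about -5° in the second minimum. At the saddle point both groups on N3 lean toward O2, one on each face of the carbonyl plane. C5 and C6 trade places: C5 is on the side of O2 in the first minimum, C6 in the second minimum.

Does anything else move? A turn about C1-C4 comes with the motion. In the first minimum C1-C4 is 1.52 Å, at the saddle point 1.49 Å, in the second minimum 1.52 Å. C1-O2 is 1.22 Å in the first minimum, 1.20 Å at the transition state and 1.22 Å in the second minimum.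

Where does the path finish, then? End minus start comes to 0.4 kcal/mol in electronic energy, and the two count as level. In free energy at 298 K the end lies at 0.6 kcal/mol against the start. Is there another route? Only one of the two ways over the top was computed.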